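What has to be made and broken to get from the left side to the right side of `[CH:2]#[N+:5][CH2-:9].CS[C:4](C)=[CH2:1]>>CS[C@@:4]1(C)[CH:2]=[N:5][CH2:9][CH2:1]1`?

As drawn, from left to right, this step is a 1,3-dipolar cycloaddition of a nitrile ylide to an alkene.

Two bonds have to be made: C2-C4 and C9-C1. No bond is drawn as breaking outright, and C4-C1 drops to a single bond in the same step.

Take the two molecules in turn. The ylide `[CH:2]#[N+:5][CH2-:9]` is a chain of three heavy atoms: C2, N5 and C9. C2 carries one hydrogen and is joined to N5 by a triple bond. N5 bears the positive formal charge. C9 is a methylene end, joined to N5 by a single bond, and it bears the negative formal charge. The alkene `CS[C:4](C)=[CH2:1]` has its double bond between C4 and C1. C4 carries a methyl group and a sulfur atom, and that sulfur carries a methyl group of its own. C1 is a methylene end with hydrogens alone.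

The labels say which end goes to which. C2, the ylide carbon with one hydrogen, is bonded to C4, the alkene carbon with the two groups. C9 is bonded to C1, so the two methylene ends are joined to each other.

The product `CS[C@@:4]1(C)[CH:2]=[N:5][CH2:9][CH2:1]1` is a ring of five atoms, closed by the new bonds C2-C4 and C9-C1. C4 now bears the methyl group, the sulfur atom and two ring carbons, and it is drawn with a defined configuration. C2 keeps its hydrogen and has a double bond to the ring nitrogen, where the ylide had a triple bond. C9 and C1 are now ring methylene groups, and the drawn product carries formal charges nowhere.

Counted from the separated molecules; in this class two molecules meet at the saddle point; all at B3LYP-D3(BJ)/def2-SVP in the gas phase, the geometries and harmonic frequencies too.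

Added here is the change in zero-point energy, the energy that a molecule's vibrations keep even at absolute zero.

This reaction's barrier: 5.3 kcal/mol in electronic energy, 6.5 kcal/mol with zero-point energy; the correction is +1.2 kcal/mol.

104 reactions counted for the class: a median correction of +1.4 kcal/mol, four in five between +1.0 kcal/mol and +1.6 kcal/mol.

For a further reaction of the class: its electronic barrier plus 1.4 kcal/mol, margin 0.4 kcal/mol: enough in at least four of five counted reactions.

This reaction's own sum, 6.7 kcal/mol, misses the computed 6.5 kcal/mol by 0.2 kcal/mol: inside the margin.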